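In `C[C@]1(CO)C[C@@:8]2(C)[N:4]=[N:2][C@@H:3]1[N:1]=[N:7]2>>C[C@]1(CO)C[C:8](C)=[N:4][N:2]=[CH:3]1.[N:1]#[N:7]`, the reactant is bicyclic and its two bridgeheads are the carbons that react: C8 bears a methyl group and is bonded to a ring methylene, while C3 bears a hydrogen atom and is bonded to a quaternary ring carbon that holds a methyl group and a hydroxymethyl group. Three bridges of two atoms each join these bridgeheads: N1 and N7 form one, N2 and N4 a second, both drawn with a nitrogen-nitrogen double bond, and the methylene with the quaternary carbon forms the third. As drawn, from left to right, this step is a retro-Diels-Alder loss of dinitrogen from the bicyclic adduct of an azine and an alkene. Two bonds break, C8-N7 and N1-C3. That frees the bridge of N1 and N7 as dinitrogen, in which N7-N1 is a triple bond. In the six-membered ring left behind, C8-N4 rises to a double bond at the carbon that bears the methyl group, C3-N2 rises to a double bond at the carbon that bears the hydrogen atom, and N2-N4 drops to a single bond between them. Neither C8 nor C3 is a stereocentre in the product. On geometries from B3LYP-D3(BJ)/def2-SVP throughout: electronic energies in the gas phase, with barriers from the reactant at its lowest located minimum. From B3LYP/def2-SVP to B3LYP-D3(BJ)/def2-SVP this step's barrier goes from 11.4 kcal/mol to 12.1 kcal/mol: by +0.7 kcal/mol. That move has a median of +0.3 kcal/mol in its class (376 steps computed alike) and runs from +0.1 kcal/mol to +0.6 kcal/mol in eight of ten: this step lies over the upper end of that span. The class's median move is small, +0.3 kcal/mol, so it is the allowance that counts; the barrier at B3LYP-D3(BJ)/def2-SVP of a next step computed alike is estimated by its barrier at B3LYP/def2-SVP with the class's median added, give or take 0.3 kcal/mol: eight of ten or more of the counted steps lay inside. Left as it stands, this step's 11.4 kcal/mol at B3LYP/def2-SVP lies 0.7 kcal/mol from its barrier at B3LYP-D3(BJ)/def2-SVP; once the median is added the distance is 0.4 kcal/mol (the sum: 11.7 kcal/mol): outside the allowance. This step belongs to the 376 steps counted.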